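`O=[C:4]=[C:2](C1CCC1)/[CH:5]=[CH:3]\[CH:9]=[CH2:7]`

Let us start with what stands on the board. C2 carries a cyclobutyl ring and is bonded to C4, the ketene carbon that bears the oxygen. C2 is also bonded to C5, and from there a chain runs through C3 and C9 to a methylene end, C7. Here is the whole step as we draw it: `O=[C:4]=[C:2](C1CCC1)/[CH:5]=[CH:3]\[CH:9]=[CH2:7]>>O=[C:4]1[CH2:7][CH:9]=[CH:3][CH:5]=[C:2]1C1CCC1`. The step drawn here, read from left to right, is a six-electron ring closure of a dienylketene to a cyclohexa-2,4-dienone.

We read the changes off the two sides. C4-C7 is the new bond. C4-C2, C5-C3 and C9-C7 drop to single bonds, and C2-C5 and C3-C9 rise to double bonds. The product has a six-membered ring with a ketone carbonyl, and the cyclobutyl ring stays on C2, next to that carbonyl.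

How high should the climb be, from these structures alone? The forecaster reasoned that the closure should be easy, with an electrophilic ketene end at C4 meeting a soft diene end at C7. It expected the cyclobutyl group to move the barrier only slightly. It also expected some cost beyond the closure itself, since the lowest reactant minimum should be an extended conformer that would have to fold. And how far down should the product lie? The forecaster expected a clearly downhill step, with a cumulated carbon-oxygen double bond becoming a normal ketone carbonyl and a new carbon-carbon single bond replacing a pi bond. It thought the loss of the open chain's extended conjugation would be the only brake on that.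

Now we put energies on the board. Unless something else is named, an energy here is an electronic energy at ωB97M-V/def2-TZVP on geometries from B3LYP-D3(BJ)/def2-SVP in the gas phase, and a barrier is counted from the reactant at its lowest located minimum. For the climb over the saddle point, the calculation arrives at a barrier in electronic energy above the reactant at its lowest located minimum at ωB97M-V/def2-TZVP//B3LYP-D3(BJ)/def2-SVP in the gas phase that comes to 12.3 kcal/mol. The blind forecast of 11.0 kcal/mol for the barrier in electronic energy above the reactant at its lowest located minimum at ωB97M-V/def2-TZVP//B3LYP-D3(BJ)/def2-SVP in the gas phase was 1.3 kcal/mol too low, which counts as a hit.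

Let us now vary the method, and on the geometries optimised at B3LYP-D3(BJ)/def2-SVP, the saddle point's and those of the minima on both sides, the barrier in electronic energy above the reactant at its lowest located minimum in the gas phase comes to 10.0 kcal/mol at B3LYP-D3(BJ)/def2-SVP, 9.4 kcal/mol at B3LYP-D3(BJ)/6-31G(d), 11.3 kcal/mol at M06-2X/6-31G(d), 12.7 kcal/mol at ωB97X-D/6-311+G(d,p) and 12.3 kcal/mol at ωB97M-V/def2-TZVP. Reading along that line, set against B3LYP-D3(BJ)/def2-SVP, B3LYP-D3(BJ)/6-31G(d)//B3LYP-D3(BJ)/def2-SVP moves the barrier, counted from the reactant at its lowest located minimum, by 0.6 kcal/mol, which counts as about the same, both in electronic energy in the gas phase. Moving along, set against B3LYP-D3(BJ)/def2-SVP, M06-2X/6-31G(d)//B3LYP-D3(BJ)/def2-SVP raises the barrier, counted from the reactant at its lowest located minimum, by 1.3 kcal/mol, both in electronic energy in the gas phase. Set against B3LYP-D3(BJ)/def2-SVP, ωB97X-D/6-311+G(d,p)//B3LYP-D3(BJ)/def2-SVP raises the barrier, counted from the reactant at its lowest located minimum, by 2.7 kcal/mol, both in electronic energy in the gas phase.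

Where does the step lead? The closure reaches a reaction energy of -33.3 kcal/mol in electronic energy between the minima at the two ends of the path at B3LYP-D3(BJ)/def2-SVP in the gas phase. The path has a reaction energy of -33.4 kcal/mol in electronic energy between the minima at the two ends of the path at ωB97M-V/def2-TZVP//B3LYP-D3(BJ)/def2-SVP in the gas phase. The two sides show a reaction energy of -30.9 kcal/mol in electronic energy between the separate, relaxed molecules of the two sides at ωB97M-V/def2-TZVP//B3LYP-D3(BJ)/def2-SVP in the gas phase. The blind forecast of -20.0 kcal/mol for the reaction energy in electronic energy between the separate, relaxed molecules of the two sides at ωB97M-V/def2-TZVP//B3LYP-D3(BJ)/def2-SVP in the gas phase was 10.9 kcal/mol too high.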